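Start with what the drawing shows. The reactant `[H]/N=C\[C:1](=O)[CH2:3][C:7](=O)[CH2:8]C` is a chain with two carbonyl groups. C1 is a carbonyl carbon that carries an imine carbon on one side and the methylene C3 on the other. C3 is joined in turn to C7, the second carbonyl carbon, and C7 carries the ethyl group through its methylene C8. The products are `O=[C:7]=[CH2:3]` and `[H]/N=C\[C:1](=O)[CH2:8]C`. To get there, the ethyl group has to leave C7 and end up on C1. The bond C8-C1 forms, while C3-C1 breaks and C8-C7 breaks. The bond C3-C7 rises to a double bond, and C3 and C7 leave as one small fragment with the oxygen of C7. The reacting atoms C1, C3, C7 and C8 make up a ring of four atoms at the transition state.

What would one say from the structures alone? The forecaster reasoned that handing a saturated alkyl group across four centres should be costly, since the migrating carbon would have no lone pair and no pi system of its own to support the bridging. The neighbouring groups were expected to give little help with such a shift. The forecaster thought that the central bond C3-C1 would be the weak one and would stretch first, and that C8 would slide over to C1 only afterwards. The forecaster judged that the products should lie well above the reactant, so that the transition state would be late. Cleavage followed by migration would then give a path over one saddle in two stages.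

Now the calculation, followed from the reactant end. Two conventions are needed: by bond order is meant the Wiberg bond order in the IAO basis, by charge the IAO charge, and what follows is electronic energy at B3LYP-D3(BJ)/def2-SVP in the gas phase wherever nothing else is named, with each barrier counted from the minimum at the reactant end of the path.

The thing to look at on the way up is the ethyl carbon C8 and its two partners, C7 and C1, with C3-C1 beside them for contrast. In the calculation, 26% into the stretch of the path in which the bonds change, the electronic energy at B3LYP-D3(BJ)/def2-SVP in the gas phase stands at 65.9 kcal/mol above the minimum at the reactant end of the path; C8-C1 is 2.23 Å long (bond order 0.14), C3-C1 is 1.56 Å long (0.90), C8-C7 is 2.12 Å long (0.59).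

Where does the top of the path lie? The transition state comes at 49% of the stretch of the path in which the bonds change. For the position of the saddle, the blind forecast that the transition state would be late does not hold: judged by how far the bond changes have come, the transition state is central. The climb itself comes out as a barrier in electronic energy above the minimum at the reactant end of the path at B3LYP-D3(BJ)/def2-SVP in the gas phase that comes to 86.3 kcal/mol. A single-point check on the same geometry gives a barrier in electronic energy above the minimum at the reactant end of the path at ωB97M-V/def2-TZVP//B3LYP-D3(BJ)/def2-SVP in the gas phase that comes to 87.1 kcal/mol. On the height, then: the blind forecast of 72.0 kcal/mol for the barrier in electronic energy above the minimum at the reactant end of the path at B3LYP-D3(BJ)/def2-SVP in the gas phase lies 14.3 kcal/mol under the calculated value.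

Past the top, the bond to watch is the central one, C3-C1, and beside it the contact of C8 with its new partner C1. On this side of the saddle, 76% into the stretch of the path in which the bonds change, the electronic energy at B3LYP-D3(BJ)/def2-SVP in the gas phase stands at 62.4 kcal/mol above the minimum at the reactant end of the path; C8-C1 is 1.61 Å long (bond order 0.90), C3-C1 is 1.89 Å long (0.39), C8-C7 is 2.64 Å long (0.01).

Which bond goes when? The halfway marks of the three bonds answer that. C8-C7 reaches half of its change at 31% of the stretch of the path in which the bonds change, and C8-C1 reaches half of its change at 47% of that stretch. For the central bond, C3-C1 reaches half of its change at 70% of that stretch. Along the path C8-C7 changes before C3-C1. As to the sequence of cleavage and migration, the blind forecast that C3-C1 would change before C8-C1 along the path does not hold: along the path C3-C1 lags behind C8-C1. The forecast that the path would run in two stages does not hold: along the path the bonds change in one stage.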